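`C[N+:7](C)([O-:3])[CH2:2][C:8]#[C:5]c1ccccc1Cl`

Both reactions start from the same skeleton. A nitrogen, N7, carries two methyl groups and an oxygen, O3, with a positive formal charge on N7 and a negative one on O3. A methylene carbon, C2, links N7 to C8, and C8 is triple-bonded to C5. With the 2-chlorophenyl member as the example, the reaction as drawn is `C[N+:7](C)([O-:3])[CH2:2][C:8]#[C:5]c1ccccc1Cl>>C[N:7](C)[O:3][C:5](c1ccccc1Cl)=[C:8]=[CH2:2]`.

Read from left to right, this drawing has C5-O3 forming and C2-N7 breaking, and C8-C2 rises to a double bond. O3 stays on N7. The product holds a chain of three carbons, C5, C8 and C2, joined by two double bonds. All of this is common to both reactions.

What differs? Only the group on C5. One member has the 2-chlorophenyl ring there, and the other has a cyclopentyl ring, as in `C[N+:7](C)([O-:3])[CH2:2][C:8]#[C:5]C1CCCC1`. C5 gains a bond in this step, and the varied group stands directly on that reacting atom. C8 lies between C5 and C2, at the other end of the reacting chain. What does the swap do to the barrier? What happens at the bond to C5, and what at the bond to N7?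

How high is the barrier in each case? What follows is electronic energy at ωB97M-V/def2-TZVP on geometries from B3LYP-D3(BJ)/def2-SVP in the gas phase, with each barrier counted from the reactant at its lowest located minimum, wherever nothing else is named. In the calculation, from the cyclopentyl member to the 2-chlorophenyl member the barrier in electronic energy above the reactant at its lowest located minimum at ωB97M-V/def2-TZVP//B3LYP-D3(BJ)/def2-SVP in the gas phase goes up by 2.4 kcal/mol, from 22.5 kcal/mol to 24.9 kcal/mol.

Now the two transition states. Charges are IAO charges and bond orders are Wiberg bond orders in the IAO basis, at B3LYP-D3(BJ)/def2-SVP. The varied group stands on C5, and the new bond at that atom is the one to ask about next. How long is C5-O3 in each member? The computed structures give the answer: C5-O3 at the transition state of the cyclopentyl member, 2.19 Å, is longer than that bond at the transition state of the 2-chlorophenyl member, 2.14 Å.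

Then the bond that breaks, on the other side of C8. How long is C2-N7 in each member? In the optimised structures, C2-N7 at the transition state of the 2-chlorophenyl member, 2.10 Å, is longer than that bond at the transition state of the cyclopentyl member, 2.00 Å.

How do the two bonds stand against each other within one member? C2-N7 is further along than C5-O3 at the transition state of the cyclopentyl member, and C2-N7 is further along than C5-O3 at the transition state of the 2-chlorophenyl member. Where on the path does each saddle point stand? The transition state of the cyclopentyl member is early, and the transition state of the 2-chlorophenyl member is central.

What about the charges on the reacting atoms? O3 is the atom that is moving onto C5. For this atom, the charge on O3 at the transition state of the 2-chlorophenyl member, -0.47 e, is more positive than that at the transition state of the cyclopentyl member, -0.51 e. For the remaining atoms, the two members are about the same in the charge on C5, the charge on C2 and the charge on N7, all at the transition state.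

Where does the step end? The cyclopentyl member ends at `C=C=C(ON(C)C)C1CCCC1`, the 2-chlorophenyl member at `C=C=C(ON(C)C)c1ccccc1Cl`. Across the pair, the reaction energy in electronic energy between the reactant and the product, each at its lowest located minimum at ωB97M-V/def2-TZVP//B3LYP-D3(BJ)/def2-SVP in the gas phase for the 2-chlorophenyl member, -9.6 kcal/mol, is higher than that for the cyclopentyl member, -13.4 kcal/mol.

Does the C2-N7 distance at the transition state go along with the barrier in this pair?

In this pair the lower barrier in electronic energy above the reactant at its lowest located minimum at ωB97M-V/def2-TZVP//B3LYP-D3(BJ)/def2-SVP in the gas phase goes with the shorter C2-N7 distance at the transition state.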